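`CO[C:6](=[CH2:8])[O:7][CH2:1][C:5](C(=O)N(C)C)=[CH2:9]`

Both substrates carry the same reacting chain, C8, C6, O7, C1, C5, C9, and differ in the group on C5 alone. In `CO[C:6](=[CH2:8])[O:7][CH2:1][C:5](C(=O)N(C)C)=[CH2:9]` a dimethylcarbamoyl group stands on C5 and a methoxy group stands on C6. In `CO[C:6](=[CH2:8])[O:7][CH2:1][C:5](c1ccccc1F)=[CH2:9]` the methoxy group on C6 is unchanged, and a 2-fluorophenyl group takes the place on C5. The dimethylcarbamoyl member reacts as drawn in `CO[C:6](=[CH2:8])[O:7][CH2:1][C:5](C(=O)N(C)C)=[CH2:9]>>CO[C:6]([CH2:8][CH2:9][C:5](C(=O)N(C)C)=[CH2:1])=[O:7]`, and the 2-fluorophenyl member as drawn in `CO[C:6](=[CH2:8])[O:7][CH2:1][C:5](c1ccccc1F)=[CH2:9]>>CO[C:6]([CH2:8][CH2:9][C:5](c1ccccc1F)=[CH2:1])=[O:7]`.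

Reading the drawing from left to right, C8-C9 forms and O7-C1 breaks in the same step. C6-O7 rises to a double bond and C1-C5 rises to a double bond, while C8-C6 drops to a single bond and C5-C9 drops to a single bond. Each product holds an ester group at C6, joined through C8 and C9 to C5, which now bears a methylene end, C1, beside the varied group. C5 keeps the same three neighbours on both sides of the arrow. It is directly bonded to C1, where the carbon-oxygen bond breaks, and to C9, where the new carbon-carbon bond forms.

Several questions stay open from the drawing alone. How high is the barrier with each group on C5? At the saddle point, how far has each bond come, and how evenly do the bonds change? Where does each step end?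

Now the energies. The level is ωB97M-V/def2-TZVP//B3LYP-D3(BJ)/def2-SVP in the gas phase, the energies are given in electronic energy and a barrier is counted from the reactant at its lowest located minimum, unless something else is named. With the group on C5 exchanged, going from the dimethylcarbamoyl member to the 2-fluorophenyl member raises the barrier in electronic energy above the reactant at its lowest located minimum at ωB97M-V/def2-TZVP//B3LYP-D3(BJ)/def2-SVP in the gas phase by 1.2 kcal/mol, from 21.8 kcal/mol to 23.0 kcal/mol.

At the saddle point of each member the reacting atoms form a ring of six atoms in a chair shape. Bond orders are Wiberg bond orders in the IAO basis, at B3LYP-D3(BJ)/def2-SVP. As for the place of each saddle point on the path, the transition state is early in both members. The two members are about the same in the mean share of their change in bond order that the two forming and breaking bonds have made and the share of its change in bond order that C8-C9 has made, all at the transition state.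

C1 is the neighbour of C5 that loses a bond, and the carbon-oxygen bond there is the next to examine. How far has O7-C1 come in each member? For this breaking bond, the share of its change in bond order that O7-C1 has made at the transition state of the 2-fluorophenyl member, 43%, is larger than that at the transition state of the dimethylcarbamoyl member, 36%. Within the dimethylcarbamoyl member, at the transition state of the dimethylcarbamoyl member, O7-C1 and C8-C9 are about equally far along.

How evenly do the bonds change in each member? The synchronicity at the transition state of the dimethylcarbamoyl member, 0.94, is larger than that at the transition state of the 2-fluorophenyl member, 0.79.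

Where does each step end? Both drawn products carry the ester group at C6. The reaction energy in electronic energy between the reactant and the product, each at its lowest located minimum at ωB97M-V/def2-TZVP//B3LYP-D3(BJ)/def2-SVP in the gas phase for the 2-fluorophenyl member, -37.3 kcal/mol, is higher than that for the dimethylcarbamoyl member, -39.1 kcal/mol.

Returning to the barriers, the barrier in electronic energy above the reactant at its lowest located minimum at B3LYP-D3(BJ)/def2-SVP in the gas phase for the dimethylcarbamoyl member, 18.0 kcal/mol, and that for the 2-fluorophenyl member, 18.7 kcal/mol, are about the same.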